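What sits on and next to the reacting atoms of the step `CC(=O)[N-:5]/[N+:6](C)=[N:2]/C.CO[C:9](C)=[CH2:4]>>CO[C@@:9]1(C)[N:2](C)[N:6](C)[N:5](C(C)=O)[CH2:4]1`? The step drawn here, read from left to right, is a 1,3-dipolar cycloaddition of an azimine to an alkene.

What does the azimine carry? Its three nitrogens form a chain. The end atom N5 bears an acetyl group and the negative formal charge. The middle atom N6 bears a methyl group and the positive formal charge. The other end atom, N2, bears a methyl group and is double-bonded to N6.

What does the alkene carry? C9 bears a methoxy group and a methyl group. C4 is a methylene end, double-bonded to C9.

Which bonds change? Two bonds form between the partners: N2-C9 joins one end of the azimine to the substituted alkene carbon, and N5-C4 joins the other end to the methylene carbon. N2-N6 drops to a single bond, and C9-C4 drops to a single bond.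

What is the product? C9, N2, N6, N5 and C4 make up a five-membered ring with no formal charges, and C9 is its stereocentre as drawn.

The zero of every barrier is the separated molecules; the barriers told here are electronic energies, all at B3LYP-D3(BJ)/def2-SVP; every structure stays as optimised in the gas phase; a solvent model changes the energy alone. In the gas phase this step's barrier is 11.0 kcal/mol; in a conductor-like polarizable continuum model of acetonitrile it is 14.7 kcal/mol; that makes a shift of +3.7 kcal/mol.

Looking at all 203 counted steps of this class, the barrier shifts by a median of +4.1 kcal/mol, in eight of ten steps by +1.7 kcal/mol to +6.3 kcal/mol; this step belongs to those counted and lies within that span.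

Should a further step of the class come up, add 4.1 kcal/mol to the value in the gas phase, and the result estimates that step's barrier in the conductor-like model of acetonitrile, plus or minus 2.4 kcal/mol (so far does the span reach from its median); what the margin covers is the shift's spread among the counted steps, not a model's error; with 2.4 kcal/mol of margin on 4.1 kcal/mol, eight cases of ten share the sign of the shift, while its size runs from +1.7 kcal/mol to +6.3 kcal/mol.

For the step at hand, 11.0 kcal/mol plus 4.1 kcal/mol gives 15.1 kcal/mol; computed in the conductor-like model of acetonitrile, the barrier is 14.7 kcal/mol, a distance of 0.4 kcal/mol, inside the margin; without the 4.1 kcal/mol of the rule the gap is 3.7 kcal/mol. This step's numbers are for its exo transition state. Endo and exo go by the alkene's methyl group here, and not by its ether group. With the geometries unchanged, a better level, ωB97M-V/def2-TZVP, gives this step a gas-phase barrier of 19.7 kcal/mol.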